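`C/[N:1]=[C:7](\c1cc(F)cc(F)c1)[O:6][c:9]1ccccc1>>C[N:1]([C:7](c1cc(F)cc(F)c1)=[O:6])[c:9]1ccccc1`

`C/[N:1]=[C:7](\C(F)(F)F)[O:6][c:9]1ccccc1>>C[N:1]([C:7](C(F)(F)F)=[O:6])[c:9]1ccccc1`

As drawn, from left to right, either reaction is a Chapman rearrangement.

The single change between the two structures is the group on C7: a 3,5-difluorophenyl ring in the 3,5-difluorophenyl member and a trifluoromethyl group in the trifluoromethyl member. Each reactant is a phenyl imidate. C7 carries a double bond to N1, a single bond to O6 and the varied group; N1 also bears a methyl group, and O6 is joined to C9, a carbon of an unsubstituted phenyl ring. In both reactions this phenyl ring passes from oxygen to nitrogen: the bond C9-N1 forms and the bond C9-O6 breaks. In the same step, O6-C7 rises to a double bond and C7-N1 drops to a single bond. The varied group stays bonded to C7 on both sides of the arrow, and C7 keeps its three neighbours. The group therefore sits on the carbon between N1 and O6, directly next to the two atoms that exchange the bond to C9, and on neither of the bonds that form or break. The products are tertiary amides, with the methyl group, the phenyl ring and the carbonyl carbon C7 on N1: a difluorobenzamide from the 3,5-difluorophenyl member and a trifluoroacetamide from the trifluoromethyl member.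

A barrier means, for both members, the height above the reactant at its lowest located minimum; every barrier below is an electronic energy at B3LYP-D3(BJ)/def2-SVP; both media use one set of geometries, optimised in the gas phase; gaps of 1.0 kcal/mol or less are left uncalled.

In the gas phase the barrier is 40.3 kcal/mol for the 3,5-difluorophenyl member and 43.7 kcal/mol for the trifluoromethyl member: the 3,5-difluorophenyl member has the lower barrier, by 3.4 kcal/mol.

The barriers in a conductor-like polarizable continuum model of toluene are 39.5 kcal/mol for the 3,5-difluorophenyl member and 42.7 kcal/mol for the trifluoromethyl member; the gap is 3.2 kcal/mol, and the lower barrier is the 3,5-difluorophenyl member's.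

The change from the gas phase to the conductor-like model of toluene moves the 3,5-difluorophenyl member's barrier by -0.8 kcal/mol and the trifluoromethyl member's by -1.0 kcal/mol; taken as the trifluoromethyl member's barrier less the 3,5-difluorophenyl member's, the gap is +3.4 kcal/mol in the gas phase and +3.2 kcal/mol in the conductor-like model of toluene, a move of 0.2 kcal/mol.

Over 178 counted pairs, made of 132 reactions of this class, barriers move by 1.1 kcal/mol in the median, gaps by 0.4 kcal/mol, each taken without its sign; in eight of ten pairs the gap moves by 0.8 kcal/mol at most; counted over the 99 pairs whose gap is called in the gas phase: the same order in the conductor-like model of toluene in 85, the other order in none, too close to call in 14; this pair is among those counted.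

If a further pair of this class is in question, what the gap is in the gas phase serves as the estimate in the conductor-like model of toluene, and eight of ten stay within 0.8 kcal/mol of that; a single barrier is another matter: its median move, 1.1 kcal/mol, is at least twice the gap's, 0.4 kcal/mol; none of these numbers says how accurate the continuum model is.

Worked on this pair: a move of 0.2 kcal/mol, within the allowance of 0.8 kcal/mol; the 3,5-difluorophenyl member has the lower barrier in the gas phase and in the conductor-like model of toluene alike: the order holds.

How often such an estimate holds was counted on some computed cases of the class; for further cases it may hold less often.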